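`c1ccc(Cc2cn[c:6]([N:4]=[N+:1]=[N-:2])[n:5]c2)cc1`

To make: N5-N2, one new bond, in the reaction `c1ccc(Cc2cn[c:6]([N:4]=[N+:1]=[N-:2])[n:5]c2)cc1>>c1ccc(Cc2cn[c:6]3[n:4][n:1][n:2][n:5]3c2)cc1`. To break: nothing, going by the drawing. C6-N4 and N1-N2 join the same atoms on both sides of the arrow, so those two stay as connections.

Now the atoms, read off the drawing. A six-membered ring with two ring nitrogens carries a benzyl group on one carbon. C6 is the ring carbon between those two nitrogens, N5 being one of them, and it bears the azide chain N4, N1, N2, with N4 on C6 and N2 at the free end. N1 has a formal positive charge and N2 a formal negative charge. Linking N2 to N5 closes a loop that runs N5, C6, N4, N1, N2. The other ring nitrogen stays outside that loop. On the right of the arrow the drawing has a five-membered ring with four nitrogens and one carbon, fused to the six-membered ring. The benzyl group appears unchanged on both sides. The step drawn here, read from left to right, is an azide-tetrazole ring closure.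

Two conventions for these notes, so I can read them later. The level is B3LYP-D3(BJ)/def2-SVP in the gas phase and the energies are given in electronic energy, unless something else is named; a barrier is counted from the minimum at the reactant end of the path. The charges are IAO charges and the bond orders are of Wiberg's kind, in the IAO basis.

The one bond to watch along the path is N5-N2, with N5 and N2 as its two ends. At 4% of the stretch of the path in which the bonds change the electronic energy at B3LYP-D3(BJ)/def2-SVP in the gas phase is 17.7 kcal/mol above the minimum at the reactant end of the path, with N5-N2 at 2.38 Å (bond order 0.10).

Where does the transition state lie? The transition state lies at 48% of the stretch of the path in which the bonds change. Judged by how far the bond changes have come, the transition state is early.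

At what point of the stretch has N5-N2 come to the midpoint of its change? N5-N2 reaches half of its change at 59% of the stretch of the path in which the bonds change.

Back to the distance between N5 and N2, at the next point worth noting. At 50% of the stretch of the path in which the bonds change the electronic energy at B3LYP-D3(BJ)/def2-SVP in the gas phase is 24.5 kcal/mol above the minimum at the reactant end of the path, with N5-N2 at 1.93 Å (bond order 0.49). The point at 50% of that stretch is not the path's end: its energy stands 19.3 kcal/mol above the minimum at the product end of the path. The step comes with a 5.2 kcal/mol reaction energy in electronic energy between the minima at the two ends of the path at B3LYP-D3(BJ)/def2-SVP in the gas phase.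

How high is the barrier of this step? The calculation gives a barrier in electronic energy above the minimum at the reactant end of the path at B3LYP-D3(BJ)/def2-SVP in the gas phase that comes to 24.5 kcal/mol, and right beside it stands a barrier in electronic energy above the minimum at the reactant end of the path at ωB97M-V/def2-TZVP//B3LYP-D3(BJ)/def2-SVP in the gas phase that comes to 23.7 kcal/mol.

How do the bonds change along the path, in one go or one after the other? Along the path the bonds change in one stage.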